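The ring of atoms in which the bonds change can be read from the reaction itself: `C/[CH:3]=[N+:4](/C)[O-:9].C[C:5]#[C:6]c1ccco1>>C[C@H:3]1[N:4](C)[O:9][C:5](C)=[C:6]1c1ccco1`. At the saddle point the reacting atoms C3, N4, O9, C5 and C6 form a ring of five atoms. The step drawn here, read from left to right, is a 1,3-dipolar cycloaddition of a nitrone to an alkyne.

Which bonds have to change? On the left, C3 carries a methyl group and a hydrogen and is double-bonded to N4. N4 carries a methyl group and the formal positive charge, and O9, attached to N4, carries the formal negative charge. In the second molecule, C5 bears a methyl group, C6 bears a furan ring, and these two carbons share a triple bond. On the right, C3-C6 is a new bond and O9-C5 is a new bond, so two bonds form in the same step. C3-N4 drops to a single bond. C6-C5 drops from a triple to a double bond.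

Where do the structures come from? The saddle point and the minima on both sides were optimised at B3LYP-D3(BJ)/def2-SVP in the gas phase. Each of the other levels, B3LYP/def2-SVP, B3LYP-D3(BJ)/def2-TZVP and M06-2X/def2-TZVP, is a single point on those structures.

That leaves three questions. What does each change of level do to the barrier for forming this ring? How high is the barrier at each level? And what is the reaction energy at each level?

The shifts come before the barriers themselves, and an energy needs its convention: unless the sentence names something else, read every energy as electronic energy at B3LYP-D3(BJ)/def2-SVP in the gas phase and every barrier as measured from the separated molecules. The dispersion term is the first thing to settle. At B3LYP-D3(BJ)/def2-SVP, in electronic energy, the D3(BJ) dispersion term lowers the barrier, counted from the separated molecules, by 8.8 kcal/mol. The second shift belongs to B3LYP-D3(BJ)/def2-TZVP. With B3LYP-D3(BJ)/def2-SVP as the reference, B3LYP-D3(BJ)/def2-TZVP//B3LYP-D3(BJ)/def2-SVP gives a barrier, counted from the separated molecules, that is 5.5 kcal/mol higher, in electronic energy in the gas phase. The third belongs to M06-2X/def2-TZVP. With B3LYP-D3(BJ)/def2-SVP as the reference, M06-2X/def2-TZVP//B3LYP-D3(BJ)/def2-SVP gives a barrier, counted from the separated molecules, that is 6.7 kcal/mol higher, in electronic energy in the gas phase.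

With the shifts told, what are the barriers themselves? Level after level on the same structures (the saddle point and the minima on both sides, from B3LYP-D3(BJ)/def2-SVP), the barrier in electronic energy above the separated molecules in the gas phase reads 7.0 kcal/mol at B3LYP-D3(BJ)/def2-SVP, 15.8 kcal/mol at B3LYP/def2-SVP, 12.5 kcal/mol at B3LYP-D3(BJ)/def2-TZVP and 13.7 kcal/mol at M06-2X/def2-TZVP.

What separates the two sides of the step, the open partners and the closed product? The level of the optimisation assigns a reaction energy of -50.9 kcal/mol in electronic energy between the separate, relaxed molecules of the two sides at B3LYP-D3(BJ)/def2-SVP in the gas phase. Next comes a reaction energy of -42.3 kcal/mol in electronic energy between the separate, relaxed molecules of the two sides at B3LYP/def2-SVP//B3LYP-D3(BJ)/def2-SVP in the gas phase. Then stands a reaction energy of -43.0 kcal/mol in electronic energy between the separate, relaxed molecules of the two sides at B3LYP-D3(BJ)/def2-TZVP//B3LYP-D3(BJ)/def2-SVP in the gas phase. The final entry is a reaction energy of -48.5 kcal/mol in electronic energy between the separate, relaxed molecules of the two sides at M06-2X/def2-TZVP//B3LYP-D3(BJ)/def2-SVP in the gas phase.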